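`C/[N:7]=[CH:9]/[CH-:8][N+:1]#[C:4]C1CCCC1`

C4-N7 has to be made, and C4-N1, C8-C9 and C9-N7 have to be redrawn, to pass from one side to the other of `C/[N:7]=[CH:9]/[CH-:8][N+:1]#[C:4]C1CCCC1>>C[n:7]1[cH:9][cH:8][n:1][c:4]1C1CCCC1`. The step drawn here, read from left to right, is a ring closure of a C-imidoyl nitrile ylide to an imidazole.

What stands on the left? It is one open chain, with N7, C9, C8, N1 and C4 in that order along it. The chain carries two formal charges, a negative one on C8, which bears one hydrogen, and a positive one on N1, and the molecule as a whole is neutral. In this chain C9-N7 is a double bond, C8-C9 is a single bond and C4-N1 is a triple bond.

What stands on the right? It is one imidazole, in which the same five atoms make up a five-membered ring. No atom of this molecule carries a formal charge.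

Which bond closes that ring? C4-N7 is the new bond. It joins C4, which bears the cyclopentyl ring, to N7, which bears the methyl group. Is any link between two atoms lost? The drawing shows none that is.

What becomes of the other three bonds, with the ring written in alternating single and double bonds? C9-N7 drops to a single bond. C8-C9 rises to a double bond. C4-N1, triple on the left, is double on the right.

Each reaction energy is the difference between the reactant and the product, each at its lowest located minimum: what the product side has, less what the reactant side has; the level is B3LYP-D3(BJ)/def2-SVP in the gas phase, for geometries and harmonic frequencies too; throughout this class one molecule becomes another. This step's reaction energy: -56.6 kcal/mol in electronic energy, -54.0 kcal/mol with zero-point energy; the correction is +2.6 kcal/mol. Zero-point energy is what vibrations hold even at absolute zero, and the correction is its change from the reactant side to the product side; no molecule is gained or lost here, so the correction reflects stiffer or softer vibrations, not more or fewer of them. Over 17,607 computed steps of every class in which one molecule becomes another (up to 26 non-hydrogen atoms), the corrections have 0.0 kcal/mol as their median, and four in five of them lie from -0.9 kcal/mol to +1.9 kcal/mol; so the rule by the count of molecules reads, for a step of no known class: its electronic reaction energy unchanged, with 1.9 kcal/mol as the margin. Taken by itself, this class has 77 counted steps with a median correction of +3.0 kcal/mol, and +2.7 kcal/mol to +3.3 kcal/mol holds four in five; the step told here stands under that range. The class's rule gives a further step's reaction energy with zero-point energy as its electronic reaction energy plus 3.0 kcal/mol, and its margin is 0.3 kcal/mol, and at least four in five of the counted corrections lie that near the median; neither margin says how accurate a reaction energy is at this level: each measures the spread of the correction. On this step the rule by the count of molecules adds nothing: -56.6 kcal/mol against -54.0 kcal/mol computed, 2.6 kcal/mol apart, outside the count's margin of 1.9 kcal/mol. The class's rule yields -56.6 kcal/mol plus 3.0 kcal/mol, that is -53.6 kcal/mol, and leaves 0.4 kcal/mol to the computed -54.0 kcal/mol: outside the class's margin of 0.3 kcal/mol; here the class's rule comes nearer. On the same geometries the more reliable ωB97M-V/def2-TZVP gives this step an electronic reaction energy of -64.7 kcal/mol.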